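What the forecaster could see was the drawn reaction, `C[C:2](O)([OH:6])[C:4](C)(C)[O:3]O>>C[C:2](O)([O:3]O)[C:4](C)(C)[OH:6]`, the list of bonds that change, and the method to be used. What it could not see was any energy, any distance or any bond order from the optimised structures.

The drawing itself is quickly read. The starting material `C[C:2](O)([OH:6])[C:4](C)(C)[O:3]O` has two neighbouring carbons, C2 and C4, joined to each other. C2 carries a methyl group and two hydroxyl groups, one of them with the oxygen O6. C4 carries two methyl groups and a hydroperoxy group, attached through O3. In the product `C[C:4](C)([OH:6])[C:2](C)(O)[O:3]O` the two oxygen groups have changed places. C2-O6 breaks and C4-O3 breaks. C2-O3 forms and C4-O6 forms. The four reacting atoms, C2, O3, C4 and O6, make up a ring of four atoms at the transition state.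

The forecaster reasoned that a swap of this kind should be costly in the gas phase. It argued that two carbon-oxygen single bonds would have to be partly given up while both oxygens bridge the two carbons. The substituents that stay behind were expected to help with any positive character on the two carbons, and the forecaster judged that this help would not change the cost of the step by much. Both migrating atoms are oxygen, so the forecaster thought that neither direction would gain over the other. It concluded that the transition state should be central. On the same reasoning the two partial bonds at C4 were expected to be alike in length, with the forming C4-O6 guessed somewhat longer than the breaking C4-O3.

Now to the optimised saddle point, starting at C4. The bond to the leaving hydroperoxy oxygen begins with C4-O3 at 1.44 Å at the reactant end of the path, and the calculation finds C4-O3 at 2.21 Å at the transition state. On this distance, the forecast of 1.95 Å for C4-O3 is 0.26 Å shorter than the calculated value. The incoming hydroxyl oxygen is the other partner of C4, and the saddle point has C4-O6 at 1.82 Å. The forecast of 2.00 Å for C4-O6 is 0.18 Å longer than the calculated value.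

The other carbon completes the ring. At C2, C4-O6 at the transition state, 1.82 Å, and C2-O6, 1.83 Å, are about the same, and the hydroperoxy oxygen on its way over shows C2-O3 at 2.38 Å at the transition state.

Distances are one way of asking how far each bond has come; bond orders are another. A word on terms: by bond order is meant the Wiberg bond order in the IAO basis, by charge the IAO charge, at B3LYP-D3(BJ)/def2-SVP. For the two bonds being made, the bond order of C2-O3 at the transition state, 0.10, is smaller than that of C4-O6, 0.48. For the two being given up, the bond order of C4-O3 at the transition state, 0.20, is smaller than that of C2-O6, 0.43. Put as progress, C4-O3 has covered 80% of the way to its product bond order at the transition state, while C2-O3 has covered 8% of the way to its product bond order. The hydroperoxy oxygen also changes in charge: the computed values are O3 with a charge of -0.24 e at the reactant end of the path and O3 with a charge of -0.54 e at the transition state. As for the course of the path, along the path the bonds change in one stage. Over the whole ring, on average the four forming and breaking bonds stand at 49% of their change in bond order at the transition state. Where the saddle point lies between the two ends: the blind forecast that the transition state would be central holds: this is a central transition state.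

That leaves the energies, and a convention is needed for them: barriers are counted from the minimum at the reactant end of the path; unless something else is named they are given in electronic energy, in the gas phase, at ωB97M-V/def2-TZVP//B3LYP-D3(BJ)/def2-SVP. The two ends of the path are separated by a reaction energy in electronic energy between the minima at the two ends of the path at ωB97M-V/def2-TZVP//B3LYP-D3(BJ)/def2-SVP in the gas phase that comes to 0.2 kcal/mol. The height of the climb was evaluated with three functionals on one set of geometries. The geometry method itself yields a 67.7 kcal/mol barrier in electronic energy above the minimum at the reactant end of the path at B3LYP-D3(BJ)/def2-SVP in the gas phase. A second functional returns a 74.2 kcal/mol barrier in electronic energy above the minimum at the reactant end of the path at M06-2X/def2-TZVP//B3LYP-D3(BJ)/def2-SVP in the gas phase. The reference method of this account delivers a 69.7 kcal/mol barrier in electronic energy above the minimum at the reactant end of the path at ωB97M-V/def2-TZVP//B3LYP-D3(BJ)/def2-SVP in the gas phase. Against this value, the blind forecast of 60.0 kcal/mol for the barrier in electronic energy above the minimum at the reactant end of the path at ωB97M-V/def2-TZVP//B3LYP-D3(BJ)/def2-SVP in the gas phase lies 9.7 kcal/mol under the calculated value.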